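Which bonds have to be made and broken in `[N-:7]=[N+:4]=[O:5].C[C:1](C)=[CH:3]C(=O)C(F)(F)F>>C[C:1]1(C)[O:5][N:4]=[N:7][C@@H:3]1C(=O)C(F)(F)F`, and what becomes of its barrier when the same structures are treated by a second method?

Two bonds have to be made, O5-C1 and N7-C3. Nothing has to be broken outright: O5-N4 drops to a single bond, and C1-C3 drops to a single bond. The step drawn here, read from left to right, is a 1,3-dipolar cycloaddition of nitrous oxide to an alkene. Take the partners one at a time. Nitrous oxide, `[N-:7]=[N+:4]=[O:5]`, is a chain of three atoms: N7 at one end carries the formal negative charge, the central N4 carries the formal positive charge, and O5 stands at the other end. The alkene, `C[C:1](C)=[CH:3]C(=O)C(F)(F)F`, has its double bond between C1 and C3. C1 bears two methyl groups. C3 bears one hydrogen and a carbonyl group, whose carbon carries a trifluoromethyl group. The product, `C[C:1]1(C)[O:5][N:4]=[N:7][C@@H:3]1C(=O)C(F)(F)F`, has a new five-membered ring of C1, O5, N4, N7 and C3. In it C1 bears O5 beside its two methyl groups, and C3, now a drawn stereocentre, bears N7 beside its hydrogen and carbonyl group.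

Geometries from B3LYP-D3(BJ)/def2-SVP; on them electronic energies in the gas phase, barriers from the separated molecules. -3.0 kcal/mol: by so much this step's barrier moves from M06-2X/def2-TZVP, 32.0 kcal/mol, to ωB97M-V/def2-TZVP, 29.0 kcal/mol. The moves of 284 steps computed alike in its class have the median -2.9 kcal/mol; between -3.3 kcal/mol and -2.6 kcal/mol fall eight of ten moves: this step lies inside that span. For a next step computed alike expect the barrier at ωB97M-V/def2-TZVP within 0.4 kcal/mol of its barrier at M06-2X/def2-TZVP plus the class's median: eight of ten or more of the steps counted came within the allowance. With no median added, this step's two barriers, 32.0 kcal/mol and 29.0 kcal/mol, are 3.0 kcal/mol apart; the median puts the sum at 29.1 kcal/mol, a distance of 0.1 kcal/mol: within the allowance. The 284 steps counted include this step.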